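Take the groups on the reacting atoms straight from the drawing: `N#Cc1cccc([C@:7]2(c3ccccc3)[CH2:6][C:8](=O)[O:2]2)c1>>N#Cc1cccc([C:7](c2ccccc2)=[CH2:6])c1.O=[C:8]=[O:2]`. As drawn, from left to right, this step is a loss of carbon dioxide from a beta-lactone ([2+2] cycloreversion to an alkene). What sits on C7? Two aryl rings: a plain phenyl ring and a phenyl ring with a cyano group, and you find that cyano group meta to the ring carbon bonded to C7. The other two neighbours of C7 are the ring oxygen O2 and the methylene carbon C6. That makes four different neighbours, and the drawing gives C7 a defined configuration. What sits on C6? Two hydrogens, so C6 is a methylene link between C7 and the carbonyl carbon C8. C8 bears the carbonyl oxygen outside the ring and the ring oxygen O2.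

Now trace the ring with me. The reactant holds a four-membered ring, running from C7 through C6 and C8 to O2 and back to C7. Which bonds break? Two of them: C6-C8 and C7-O2, opposite edges of that ring. What happens to the other two edges? C6-C7 rises to a double bond, and O2-C8 rises to a double bond. The cyano group and the two aryl rings take no part in these changes as drawn.

What is new in the products? C7 keeps both aryl rings and now bears a double bond to the methylene end C6. The second product is carbon dioxide, in which C8 holds O2 and the former carbonyl oxygen by two double bonds.

The geometries come from B3LYP-D3(BJ)/def2-SVP; the barriers, electronic energies in the gas phase, count from the reactant at its lowest located minimum. The barrier of this step: 35.9 kcal/mol at M06-2X/def2-TZVP; 36.0 kcal/mol at ωB97M-V/def2-TZVP; the move, +0.1 kcal/mol. That move has a median of -0.6 kcal/mol in its class (166 steps computed alike) and runs from -1.2 kcal/mol to 0.0 kcal/mol in eight of ten: this step lies over the upper end of that span. In eight of ten or more of these steps the class's median, added to the barrier at M06-2X/def2-TZVP, gave the barrier at ωB97M-V/def2-TZVP to within 0.6 kcal/mol: on a next step of the class computed alike allow for that much. Tried on this step: 35.3 kcal/mol expected, 36.0 kcal/mol found at ωB97M-V/def2-TZVP: off by 0.7 kcal/mol, outside the allowance.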